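Look at the groups that sit on and next to the reacting atoms in the reaction as drawn: `FC(F)(F)c1ccc(C[CH:1]=[O+:9][BH3-:6])cc1>>FC(F)(F)c1ccc(C[CH2:1][O:9][BH2:6])cc1`. As drawn, from left to right, this step is a hydride shift from boron to carbon in the Lewis adduct of a borane and a carbonyl compound. What do you see at the boron end of the left-hand molecule, `[BH3-:6][O+:9]=[CH:1]Cc1ccc(C(F)(F)F)cc1`? B6 carries three hydrogens, and one of them is H6, the atom that moves in this step. B6 bears a formal negative charge, and its fourth bond runs to O9, which bears a formal positive charge. Now the carbon end: what does C1 carry? It is double-bonded to O9, it bears one hydrogen of its own, and its remaining bond goes to a methylene group. That methylene group links C1 to a six-membered benzene ring, and at the para position of that ring stands a trifluoromethyl group. Notice that the ring and its trifluoromethyl group stand outside the reacting atoms: none of their bonds changes as drawn. Which bonds do change, then? Two of them involve H6: B6-H6 breaks, and the new bond H6-C1 forms. C1-O9 drops to a single bond. B6-O9 is drawn as a single bond on both sides, and the chain of C1, O9 and B6 stays connected as drawn. What is new in the product, `[BH2:6][O:9][CH2:1]Cc1ccc(C(F)(F)F)cc1`? C1 now bears two hydrogens, the former H6 and the one it already had, B6 keeps two hydrogens, and the formal charges on B6 and O9 are gone. Both barriers are electronic energies in the gas phase, counted from the reactant at its lowest located minimum, on geometries from B3LYP-D3(BJ)/def2-SVP. -1.0 kcal/mol: by so much this step's barrier moves from B3LYP-D3(BJ)/def2-SVP, 15.2 kcal/mol, to B3LYP-D3(BJ)/def2-TZVP, 14.2 kcal/mol. In its class, 120 steps computed alike, the same change comes to -0.8 kcal/mol in the median and to between -1.4 kcal/mol and -0.3 kcal/mol in eight of ten: this step lies inside that span. In eight of ten or more of these steps the class's median, added to the barrier at B3LYP-D3(BJ)/def2-SVP, gave the barrier at B3LYP-D3(BJ)/def2-TZVP to within 0.6 kcal/mol: on a next step of the class computed alike allow for that much. This step's own sum, 14.4 kcal/mol, misses its barrier at B3LYP-D3(BJ)/def2-TZVP by 0.2 kcal/mol: within the allowance; without the median added the miss is 1.0 kcal/mol; this step is itself among the 120 steps counted.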